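Which bonds change between the labelled atoms in `C/[N:8]=[C:7](\C)[CH-:2][N+:1]#[C:3]c1cccc(F)c1>>C[n:8]1[c:7](C)[cH:2][n:1][c:3]1-c1cccc(F)c1`, and how high is the barrier of this step?

As drawn, from left to right, this step is a ring closure of a C-imidoyl nitrile ylide to an imidazole.

N8 carries a methyl group and is joined by a double bond to C7, which carries a second methyl group. C2 is the next atom along the chain: it bears one hydrogen and the formal negative charge, and it links C7 to N1. N1 bears the formal positive charge and is joined to C3 by a triple bond. C3 carries a phenyl ring with a fluorine atom meta to the point of attachment. The five atoms N8, C7, C2, N1 and C3 form an open chain, with N8 at one end and C3 at the other.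

Joining the two ends of that chain gives the ring: C3-N8 forms, and no bond breaks. The other changes are read here with the product drawn in localised bonds. C3-N1 goes from a triple bond to a double bond. C7-N8 drops to a single bond. C2-C7, a single bond in the reactant, rises to a double bond. The two methyl groups, the hydrogen on C2 and the fluorophenyl ring are bonded in the product to the same atoms as in the reactant.

The imidazole product has a five-membered ring and no formal charge. What is new in it is the bond that gives N8 three bonds to carbon and places C3, with its aryl ring, between two nitrogen atoms.

In this class one molecule passes through the saddle point; level, geometries and harmonic frequencies: B3LYP-D3(BJ)/def2-SVP; an ideal gas, 298.15 K, 1 atm; barriers count from the reactant at its lowest located minimum. The Gibbs free energy of activation is the electronic barrier plus the changes in zero-point energy and thermal enthalpy, plus the entropy term, which is minus the temperature times the change in entropy. In electronic energy 1.3 kcal/mol, in free energy 1.5 kcal/mol: this reaction's correction comes to +0.2 kcal/mol. By itself the entropy term is +1.0 kcal/mol: on one molecule's way to the saddle point, translation and nearly all rotation stay as they were. 43 reactions counted for the class: a median correction of +0.7 kcal/mol, four in five between +0.2 kcal/mol and +1.1 kcal/mol; here it lies at the lower end of that range. Among these reactions a correction of +0.7 kcal/mol brought the electronic barrier to the one in free energy, within a margin of 0.5 kcal/mol, in at least four cases in five. Here: 2.0 kcal/mol by the sum, 1.5 kcal/mol by the calculation: 0.5 kcal/mol apart, inside the margin.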